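`Br/[CH:1]=[CH:2]\[O:8][CH2:3][CH:4]=[CH2:7]`

Let us put the bonds on the board. C1-C7 forms and O8-C3 breaks. That is the whole list of bonds made and cut as drawn, one of each. Around them, C2-O8 rises to a double bond, C3-C4 rises to a double bond, C1-C2 drops to a single bond and C4-C7 drops to a single bond.

We write the reactant as `Br/[CH:1]=[CH:2]\[O:8][CH2:3][CH:4]=[CH2:7]`. C1 carries the bromine and is doubly bonded to C2. C2 is bonded to O8, O8 to the methylene carbon C3, and then come C4 and the terminal carbon C7. The product is `Br[C@@H:1]([CH2:7][CH:4]=[CH2:3])[CH:2]=[O:8]`. Here C1 still carries the bromine and has become a stereocentre, C2 and O8 make up the aldehyde group, and the terminal alkene carbon is now C3.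

We count the reacting atoms by walking round: C1, C2, O8, C3, C4, C7. At the saddle point the reacting atoms form a ring of six atoms, and its shape in the optimised structure is a chair.

Now the question that interests us today. How high is the barrier of this step, and how far does the answer depend on the level we ask? For the bookkeeping, the level is B3LYP-D3(BJ)/def2-SVP in the gas phase and the energies are given in electronic energy, unless something else is named; a barrier is counted from the reactant at its lowest located minimum. All other levels are single points on the structures optimised there.

We start with the geometry's own level, where the calculation finds a 26.9 kcal/mol barrier in electronic energy above the reactant at its lowest located minimum at B3LYP-D3(BJ)/def2-SVP in the gas phase. For the two sides of the equation we get a reaction energy in electronic energy between the separate, relaxed molecules of the two sides at B3LYP-D3(BJ)/def2-SVP in the gas phase that comes to -19.5 kcal/mol.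

What does the same level give once its dispersion term is taken away? We then have a 31.3 kcal/mol barrier in electronic energy above the reactant at its lowest located minimum at B3LYP/def2-SVP//B3LYP-D3(BJ)/def2-SVP in the gas phase. For the term by itself, at B3LYP-D3(BJ)/def2-SVP, in electronic energy, the D3(BJ) dispersion term lowers the barrier, counted from the reactant at its lowest located minimum, by 4.4 kcal/mol. On the product side this comes with a reaction energy in electronic energy between the separate, relaxed molecules of the two sides at B3LYP/def2-SVP//B3LYP-D3(BJ)/def2-SVP in the gas phase that comes to -17.5 kcal/mol.

Next on the board is the second level with a dispersion term of that kind. The single points yield a 28.8 kcal/mol barrier in electronic energy above the reactant at its lowest located minimum at PBE0-D3(BJ)/def2-TZVP//B3LYP-D3(BJ)/def2-SVP in the gas phase. As for the shift, going from B3LYP-D3(BJ)/def2-SVP to PBE0-D3(BJ)/def2-TZVP//B3LYP-D3(BJ)/def2-SVP, in electronic energy in the gas phase, raises the barrier, counted from the reactant at its lowest located minimum, by 1.8 kcal/mol. The energy of the step is a reaction energy in electronic energy between the separate, relaxed molecules of the two sides at PBE0-D3(BJ)/def2-TZVP//B3LYP-D3(BJ)/def2-SVP in the gas phase that comes to -19.5 kcal/mol.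

One level remains. Its single points put the saddle point at a 33.0 kcal/mol barrier in electronic energy above the reactant at its lowest located minimum at ωB97X-D/def2-TZVP//B3LYP-D3(BJ)/def2-SVP in the gas phase. The step itself comes out with a reaction energy in electronic energy between the separate, relaxed molecules of the two sides at ωB97X-D/def2-TZVP//B3LYP-D3(BJ)/def2-SVP in the gas phase that comes to -20.0 kcal/mol. Against our starting level, going from B3LYP-D3(BJ)/def2-SVP to ωB97X-D/def2-TZVP//B3LYP-D3(BJ)/def2-SVP, in electronic energy in the gas phase, raises the barrier, counted from the reactant at its lowest located minimum, by 6.1 kcal/mol.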